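Which bonds have to be made and broken to get from the left side to the right side of `C[C:7]#[N+:1][O-:8].COC[C:9]#[N:2]>>COC[c:9]1[o:8][n:1][c:7](C)[n:2]1`?

As drawn, from left to right, this step is a 1,3-dipolar cycloaddition of a nitrile oxide to a cyano group.

Two bonds have to be made, C7-N2 and O8-C9, and no pair of bonded atoms comes apart. On the left stands the nitrile oxide, a chain of three atoms: C7 is triply bonded to N1, which carries a formal plus charge, and N1 is singly bonded to O8, which carries a formal minus charge. A methyl group sits on C7. The partner is a nitrile, with N2 triply bonded to C9, and C9 carries a methoxymethyl group. On the right, the five-membered ring runs O8, N1, C7, N2, C9, and it bears no formal charges. Each of C7-N1 and N2-C9 is a triple bond on the left and a ring bond on the right.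

Nothing was optimised in a solvent model: the gas-phase geometries are kept, and the energy in such a model is computed on them as they are; barriers are told in electronic energy, at B3LYP-D3(BJ)/def2-SVP; a barrier is counted from the separated molecules. This step's barrier stands at 8.5 kcal/mol in the gas phase and at 12.9 kcal/mol in a conductor-like polarizable continuum model of acetonitrile; the shift with the change of medium is +4.4 kcal/mol. Taking the 66 counted steps of the class together, the median shift of the barrier is +3.7 kcal/mol; eight of ten lie between +2.7 kcal/mol and +5.1 kcal/mol; this step is one of the counted; it lies within that span. If a further step of this class is in question, the class's rule gives that step's barrier in the conductor-like model of acetonitrile as the one in the gas phase plus 3.7 kcal/mol; the margin that goes with the estimate is 1.4 kcal/mol (so far does the span reach from its median); the margin is as wide as the shift scatters in the class and says nothing of a model's accuracy. Carried out on this step, the rule gives 8.5 kcal/mol plus 3.7 kcal/mol, that is 12.2 kcal/mol, beside 12.9 kcal/mol computed in the conductor-like model of acetonitrile; the two lie 0.7 kcal/mol apart, inside the margin; without the 3.7 kcal/mol of the rule the gap is 4.4 kcal/mol.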